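Take the reaction as drawn: `Fc1cccc([C:9]2=[C:2](C(F)(F)F)[C@@H:1]3CC[C@H:7]2[C:3]3=[O:6])c1>>[O+:6]#[C-:3].Fc1cccc([C:9]2=[CH:7]CC[CH:1]=[C:2]2C(F)(F)F)c1`. What sits on the reacting atoms? Start at C2, one carbon of the ring double bond, which carries a trifluoromethyl group. Its partner in that double bond, C9, carries a phenyl ring with a fluorine at the meta position. Next to these stand C1 and C7, each with one hydrogen; C1 is bonded to C2, and C7 is bonded to C9. And C3? It is the carbonyl carbon, double-bonded to O6 and bonded to C1 and C7, with no other group on it.

As drawn, from left to right, this step is a cheletropic loss of carbon monoxide from a cyclic ketone to a diene.

So what exactly is the reactant? It is a bicyclic ketone. Trace the six-membered ring and you pass through C1, C2, C9, C7 and two methylene carbons. C3 spans that ring as a one-atom bridge from C1 to C7. The two methylene carbons keep all their bonds in this step.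

What comes out? You get carbon monoxide, `[C-:3]#[O+:6]`, and the diene `Fc1cccc([C:9]2=[CH:7]CC[CH:1]=[C:2]2C(F)(F)F)c1`, whose six-membered ring is the one you just traced. Now follow the bonds. C7-C3 breaks, and C1-C3 breaks. Those two are the only bonds lost, and no link forms between atoms that were unbonded in the ketone. The rest is a shift in bond order. C7-C9 rises to a double bond, C2-C1 rises to a double bond, and C9-C2 drops to a single bond. C3-O6 rises to a triple bond in carbon monoxide.

Where do the substituents end up? Read along the diene from C7 through C9 and C2 to C1: the fluorinated phenyl ring and the trifluoromethyl group stand on the two inner carbons, while C7 and C1 each keep their hydrogen at the outer ends. Notice also that the two ends of the departing bridge differ as drawn. C1 is the neighbour of the carbon with the trifluoromethyl group, and C7 is the neighbour of the carbon with the phenyl ring.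

How far along the path, then, does the saddle point of this step stand?

At B3LYP-D3(BJ)/def2-SVP in the gas phase: electronic energies, counted from the minimum at the reactant end of the path; a bond's progress is the share made of its change in Wiberg bond order between the path's two ends. The barrier comes to 35.2 kcal/mol, the reaction energy to +8.4 kcal/mol. At the saddle point C7-C3 measures 2.08 Å (bond order 0.40) and C1-C3 measures 2.12 Å (bond order 0.38). On the mean the two breaking bonds have come 57% of their way at the saddle point; the 333 steps of its class computed alike show a median of 58%, eight of ten between 56% and 60%: this step lies at the lower edge of that span. Cut in two at their median reaction energy, +28.4 kcal/mol, these steps part so: the less uphill half has its saddle points at a median of 57%, the other half at 58%: in this class the two halves do not part clearly; this step is of the less uphill half. Its class beside two others computed alike, in the order of their median reaction energies; each gives that median and the median of how far the bonds have come at the saddle points: 410 steps of the kind a 1,3-dipolar cycloaddition of a nitrile sulfide to an alkene: -33.6 kcal/mol, 27%; 90 steps of the kind a Wolff rearrangement: -23.2 kcal/mol, 40%; this step's own class, 333 steps: +28.4 kcal/mol, 58%. At the more reliable ωB97M-V/def2-TZVP the median reaction energy for the 1,3-dipolar cycloaddition of a nitrile sulfide to an alkene would be about -44 kcal/mol in place of -33.6 kcal/mol. At ωB97M-V/def2-TZVP the median reaction energy for the Wolff rearrangement would be about -33 kcal/mol in place of -23.2 kcal/mol.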